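Look with me at this step, class: `c1c(ccc(Nc2n[c:7](cc([C@H](c3c(F)cccc3F)C)n2)[Cl:6])c1)C#N.Fc1cc[c:2](cc1)[O-:5]>>[O:5]([c:2]1ccc(F)cc1)[c:7]1cc([C@H](c2c(cccc2F)F)C)nc(Nc2ccc(cc2)C#N)n1.[Cl-:6]`. The forecaster thought that C7 would be activated by the two ring nitrogens, both able to take up negative charge. What happens here is an attack of an anionic nucleophile at an aromatic carbon that bears a halogen. You can read the change off the drawing: C7-O5 forms and C7-Cl6 breaks, and in the 4-fluorophenoxide O5 bears the negative charge.

What would the forecaster make of the rest of the substrate? It reasoned that the amino group between the ring nitrogens should weaken this activation somewhat. It thought that the cyano-substituted aryl group on that nitrogen would reduce the effect. Where would the cost of the step lie? The forecaster reasoned that it would come mainly from the bound pair of partners. It expected the phenoxide oxygen to bind strongly to the acidic bridging nitrogen-hydrogen or to ring carbon-hydrogen bonds. The forecaster argued that much of this binding would have to be given up to reach C7. It thought phenoxide a much weaker nucleophile than a localized alkoxide, and it reasoned that tightening the pair would carry an entropy cost. The forecaster concluded that these costs would fix its figure for the barrier. And the transition state? The forecaster pictured the new bond well developed and the old bond only moderately stretched. It expected C7-O5 to stay well above its final length.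

What does the calculation say? A neural network potential named OrbMol v2 supplied structures and energies. The scale is gas-phase free energy (low modes treated after Grimme, 1 atm and 298 K), from the partners' complex. For the step as a whole, you get a reaction energy of -26.6 kcal/mol, from start to end of the path, the products staying together as one complex. And how high is the climb? The computation shows a 4.1 kcal/mol barrier. The blind guess of 18.0 kcal/mol for the barrier proved 13.9 kcal/mol too high. The start is one located arrangement of the partners, in one conformer, which need not be the lowest.

Now turn to the bonds themselves. For these, charges and Wiberg bond orders are from GFN2-xTB. How far have the bonds changed? You read a bond order of 0.38 for C7-O5 in the transition structure, beside a bond order of 0.91 for C7-Cl6 and a bond order of 1.23 for C2-O5.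

Which distance should you look at now? Take the one to chlorine. The optimised structures have C7-Cl6 of length 1.73 Å in the path's first minimum and a C7-Cl6 distance of 1.77 Å at the saddle. The guess of 2.00 Å for C7-Cl6 turned out 0.23 Å too long.

What about the bond to oxygen? Here you find C7-O5 measuring 1.36 Å at the end of the path and a C7-O5 distance of 1.89 Å at the transition state. The guess of 1.90 Å for C7-O5 lay 0.01 Å too long. The potential imitates ωB97M-V/def2-TZVPD. One shift fitted to DFT on steps of this kind lowered the energy of the saddle point by three tenths of a kcal/mol.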